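Let us read this one straight from the drawing. The reactant is `[H]/N=C(/N)[N@@H+:3]([O-:7])[C:1](N)=O`. Look at N3: it carries a formal positive charge and four neighbours, namely a hydrogen, the negatively charged oxygen O7, the carbonyl carbon C1 and the carbon of the amidine group. C1 belongs to a carbamoyl group, so it also holds a doubly bonded oxygen and an amino group. O7 has one neighbour only, N3, and it stands one atom away from C1.

Now the product, `[H]/N=C(/N)[NH:3][O:7][C:1](N)=O`. What is different? The carbamoyl group has moved from nitrogen to oxygen. C1-O7 forms and N3-C1 breaks. The bond between N3 and O7 is there on both sides of the arrow, and the formal charges on these two atoms are gone. The hydrogen on N3 stays where it is, and so does the amidine group.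

Which atoms take part at the saddle point? Only N3, O7 and C1, and there the reacting atoms form a ring of three atoms.

That leaves you with questions the drawing cannot answer. How high is the barrier? Where on the path does the transition state lie? Do the two bonds change in one go or in separate stages? And where do the atoms stand near each end of the stretch?

Two conventions come first. On the bonds, the bond orders are of Wiberg's kind, in the IAO basis. On the energies, what follows is electronic energy at B3LYP-D3(BJ)/def2-SVP in the gas phase wherever nothing else is named, with each barrier counted from the minimum at the reactant end of the path.

Start at the reactant end and keep your eye on two things, the distance from O7 to C1 and the bond that holds C1 on N3. In the calculation, at 4% of the stretch of the path in which the bonds change the electronic energy at B3LYP-D3(BJ)/def2-SVP in the gas phase is 17.9 kcal/mol above the minimum at the reactant end of the path, with C1-O7 at 1.96 Å (bond order 0.18), N3-C1 at 1.52 Å (0.77).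

Where is the top of the path? According to the computed path, the transition state lies at 22% of the stretch of the path in which the bonds change. How does that count on the scale of bond change? Here judged by how far the bond changes have come, the transition state is early.

How high is that top? The calculation finds a 23.0 kcal/mol barrier in electronic energy above the minimum at the reactant end of the path at B3LYP-D3(BJ)/def2-SVP in the gas phase. A single-point energy on the same geometry gives a 21.4 kcal/mol barrier in electronic energy above the minimum at the reactant end of the path at ωB97M-V/def2-TZVP//B3LYP-D3(BJ)/def2-SVP in the gas phase.

Now the question of stages. Is there a pause anywhere, with the carbamoyl group held by neither atom or by both? In the computed path, along the path the bonds change in one stage. You can also ask each bond where its own midpoint falls. For the new bond, C1-O7 reaches half of its change at 29% of the stretch of the path in which the bonds change. For the old one, N3-C1 reaches half of its change at 34% of that stretch.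

Move on past the top, toward the product end. Look at the same two distances again, and at the energy counted from the starting minimum. What has become of the link between C1 and N3, and what does O7 now hold? On this side of the path, at 74% of the stretch of the path in which the bonds change the electronic energy at B3LYP-D3(BJ)/def2-SVP in the gas phase is 7.8 kcal/mol below the minimum at the reactant end of the path, with C1-O7 at 1.42 Å (bond order 0.86), N3-C1 at 2.11 Å (0.04).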